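The methyl member: `C[C:8]#[N+:9][S-:4].C[C:1](C)=[CH:7]OC(F)(F)F>>C[C:8]1=[N:9][S:4][C@H:7](OC(F)(F)F)[C:1]1(C)C`. The difluoromethyl member: `FC(F)[C:8]#[N+:9][S-:4].C[C:1](C)=[CH:7]OC(F)(F)F>>C[C:1]1(C)[C:8](C(F)F)=[N:9][S:4][C@@H:7]1OC(F)(F)F`. The two reactions drawn here belong to one class: read from left to right, each is a 1,3-dipolar cycloaddition of a nitrile sulfide to an alkene.

The single change between the two structures lies on the nitrile sulfide: C8 carries a methyl group in the methyl member and a difluoromethyl group in the difluoromethyl member, where two fluorine atoms stand in place of two of the methyl hydrogens. Everything else in the two drawings is the same. The nitrile sulfide is a chain of three atoms, C8, N9 and S4, with C8 triple-bonded to N9, a formal positive charge on N9 and a formal negative charge on S4. The alkene partner is common to both members: C1 bears two methyl groups and is double-bonded to C7, and C7 bears one hydrogen and a trifluoromethoxy group. In both reactions two bonds form, C8-C1 and S4-C7, and no bond breaks. C1-C7 drops to a single bond, and C8-N9, triple in the nitrile sulfide, is drawn double in the product. The changed group sits directly on C8, an atom that takes up one of the new bonds; S4, the other such atom of the nitrile sulfide, lies beyond N9. Each product is neutral and holds a five-membered ring. The ring runs C8, N9, S4, C7, C1 and back to C8. In it, C1 keeps its two methyl groups, C7 its hydrogen and trifluoromethoxy group, and C8 the group that names its member.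

A barrier means, for both members, the height above the separated molecules; the geometries come from B3LYP-D3(BJ)/def2-SVP for both levels; gaps of 1.0 kcal/mol or less are left uncalled; all barriers here are electronic energies in the gas phase. At B3LYP-D3(BJ)/def2-SVP the barrier is 9.9 kcal/mol for the methyl member and 3.8 kcal/mol for the difluoromethyl member; between the two lies a gap of 6.1 kcal/mol, the difluoromethyl member being the lower. The barriers at ωB97M-V/def2-TZVP are 14.9 kcal/mol for the methyl member and 10.1 kcal/mol for the difluoromethyl member; the gap is 4.8 kcal/mol, and the lower barrier is the difluoromethyl member's. Set against B3LYP-D3(BJ)/def2-SVP, ωB97M-V/def2-TZVP moves the methyl member's barrier by +5.0 kcal/mol and the difluoromethyl member's by +6.3 kcal/mol; the gap between the two, counted as the difluoromethyl member's barrier less the methyl member's, changes from -6.1 kcal/mol to -4.8 kcal/mol, by 1.3 kcal/mol. For the 522 pairs counted in this class, which 364 reactions make up, 5.1 kcal/mol is the median size of a barrier's move and 0.4 kcal/mol that of a gap's; eight of ten gaps move by 0.8 kcal/mol or less; the order that is called at B3LYP-D3(BJ)/def2-SVP, in 284 pairs, stands at ωB97M-V/def2-TZVP in 243, is turned round in none and is too close to call in 41; this pair is among those counted. As for a further pair of this class, the gap at ωB97M-V/def2-TZVP is usually found within 0.8 kcal/mol of the gap at B3LYP-D3(BJ)/def2-SVP; a barrier by itself moves by 5.1 kcal/mol in the median, at least twice as far as a gap (0.4 kcal/mol); what is counted is what the change of level does to a pair's gap, not the error of either level. This pair's own move of the gap, 1.3 kcal/mol, lies beyond the 0.8 kcal/mol that covers eight cases of ten; the order of the two holds, with the difluoromethyl member the lower at B3LYP-D3(BJ)/def2-SVP as at ωB97M-V/def2-TZVP.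

How often such an estimate holds was counted on some computed cases of the class; for further cases it may hold less often.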